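One bond has to be made and one broken in `C[C:4](=[O:2])/[CH:8]=[C:9](/c1cc(F)cc(F)c1)[CH3:3]>>C/[C:4]([OH:2])=[CH:8]/[C:9](c1cc(F)cc(F)c1)=[CH2:3]`: H3-O2 forms and H3-C3 breaks.

The step drawn here, read from left to right, is a [1,5] sigmatropic shift of hydrogen from a methyl group, cis to the carbonyl group, to the oxygen of an enone or enal, giving a dienol.

What is the reactant? It is an enone with C4 as its carbonyl carbon. C4 carries O2 and a methyl group and is bonded to C8, a carbon bearing one hydrogen. C8 is joined by a double bond to C9. C9 carries C3, the methyl carbon that holds H3, and a difluorophenyl group with its two fluorines meta to C9.

Which atoms does the hydrogen connect? Counted from C3, the chain runs through C9, C8 and C4 to O2, its fifth atom. H3 passes from C3 to O2.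

What is the product? It is a dienol, in which O2 and H3 form a hydroxyl group on C4 and C3 is a methylene end on C9.

What happens to the bonds of the chain? C3-C9 rises to a double bond, and C8-C4 rises to a double bond. C9-C8 drops to a single bond, and C4-O2 drops to a single bond.

Every barrier here is an electronic energy at B3LYP-D3(BJ)/def2-SVP; the zero of every barrier is the reactant at its lowest located minimum; the geometries are those optimised in the gas phase, and a solvent model enters by single-point energies on them.

This step has a barrier of 26.3 kcal/mol in the gas phase and one of 27.8 kcal/mol in a conductor-like polarizable continuum model of acetonitrile; the shift with the change of medium is +1.5 kcal/mol.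

Across the 169 steps counted in this class, the same change of medium shifts the barrier by +1.1 kcal/mol in the median, and by +0.7 kcal/mol to +1.5 kcal/mol in eight of ten; this step is one of the counted; it lies at the upper edge of that span.

Turning to a further step of this class, the estimate of the barrier in the conductor-like model of acetonitrile is the value in the gas phase plus 1.1 kcal/mol; the margin on that is 0.4 kcal/mol (so far does the span reach from its median); the margin tells how well the one medium's barrier can stand in for the other's, nothing on the continuum model's accuracy.

Worked through for this step, 26.3 kcal/mol plus 1.1 kcal/mol equals 27.4 kcal/mol, while the conductor-like model of acetonitrile gives 27.8 kcal/mol; the gap, 0.4 kcal/mol, lies inside the margin; the barrier in the gas phase, left as it is, lies 1.5 kcal/mol from the value computed in the conductor-like model of acetonitrile.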